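`C[S@@:8]([CH2:1][C:9](c1cccc(F)c1)=[CH2:5])=[O:3]>>C[S:8][O:3][CH2:5][C:9](c1cccc(F)c1)=[CH2:1]`

`COC(=O)C[C:9](=[CH2:5])[CH2:1][S@@:8](C)=[O:3]>>COC(=O)C[C:9]([CH2:5][O:3][S:8]C)=[CH2:1]`

The two reactions shown share their class: either one, taken from left to right as drawn, is a [2,3]-sigmatropic rearrangement of an allylic sulfoxide or selenoxide (the Mislow-Evans type).

The two reactions differ in one place, the group on C9: a 3-fluorophenyl group in the 3-fluorophenyl member, a (methoxycarbonyl)methyl group in the (methoxycarbonyl)methyl member. On the left-hand side of each reaction stands an allylic sulfoxide: S8 bears O3 and is bonded to the methylene carbon C1, C1 is bonded to C9, and C9 is double-bonded to the methylene end C5. On the right-hand side, S8 is singly bonded to O3, O3 is bonded to C5, C5 to C9, and C9 is double-bonded to C1, now the methylene end. The new bond on the right-hand side is C5-O3, and C1-S8 is lost. C9-C1 rises to a double bond, C5-C9 drops to a single bond, and S8-O3 drops to a single bond. On both sides the changed group stands on C9, an atom whose bonds to C1 and C5 change, and next to C1 and C5, the atoms at which the bonds to S8 and O3 break and form. In the 3-fluorophenyl member a ring carbon is attached to C9, with the fluorine meta to it; in the (methoxycarbonyl)methyl member a methylene carbon is attached to C9 and carries the ester group.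

At neither level is a structure relaxed again: reactants and products stand as optimised at B3LYP-D3(BJ)/def2-SVP; lower means further towards the negative; at 1.0 kcal/mol or less apart, two reaction energies are too close to call; only the level changes; the reaction energies stay electronic and in the gas phase; either member's reaction energy is a difference between the reactant and the product, each at its lowest located minimum: right-hand side less left-hand side. The 3-fluorophenyl member has a reaction energy of -1.5 kcal/mol at M06-2X/def2-TZVP, the (methoxycarbonyl)methyl member one of -0.3 kcal/mol; the two differ by 1.2 kcal/mol, with the 3-fluorophenyl member the lower. The reaction energies at ωB97M-V/def2-TZVP are 0.6 kcal/mol (the 3-fluorophenyl member) and 2.1 kcal/mol (the (methoxycarbonyl)methyl member); the 3-fluorophenyl member's reaction energy is the lower of the two, by 1.5 kcal/mol. Run the (methoxycarbonyl)methyl member's reaction forwards and the 3-fluorophenyl member's backwards, on paper: the energy of that exchange is the (methoxycarbonyl)methyl member's reaction energy less the 3-fluorophenyl member's. Putting ωB97M-V/def2-TZVP in place of M06-2X/def2-TZVP shifts the 3-fluorophenyl member's reaction energy by +2.1 kcal/mol and the (methoxycarbonyl)methyl member's by +2.4 kcal/mol; the difference was +1.2 kcal/mol and becomes +1.5 kcal/mol: a change of 0.3 kcal/mol. In this class, where 155 pairs of 130 reactions are counted, a reaction energy shifts by 1.7 kcal/mol in the median, a difference by 0.3 kcal/mol (sizes only); eight in ten differences change by 0.5 kcal/mol at most; 96 pairs can be ranked at M06-2X/def2-TZVP, and at ωB97M-V/def2-TZVP the ranking is unchanged in 83, reversed in none and lost, as too close, in 13; this pair was itself counted for the class. If a pair is a new one of this class, estimate the difference at ωB97M-V/def2-TZVP by the one at M06-2X/def2-TZVP; eight times out of ten the two lie within 0.5 kcal/mol; of the 96 ranked pairs the ranking survives in 83; a difference changes by 0.3 kcal/mol in the median, a reaction energy on its own shifts by 1.7 kcal/mol: at least twice as much; agreement between the two settings is counted; the accuracy of either level is a separate matter. In this pair the difference changes by 0.3 kcal/mol, within the rule's 0.5 kcal/mol; the 3-fluorophenyl member stays the lower member, at M06-2X/def2-TZVP and at ωB97M-V/def2-TZVP.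

How often such an estimate holds was counted on some computed cases of the class; for further cases it may hold less often.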